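Which bonds have to be made, and which broken, in this reaction: `Cl[C:6]1=[CH:1][CH:3]=[CH:2][CH2:5][CH2:12]1.CN1C(=O)[CH:7]=[CH:10]C1=O>>Cl[c:6]1[cH:1][cH:3][cH:2][cH:5][cH:12]1.CN1C(=O)[CH2:7][CH2:10]C1=O`? As drawn, from left to right, this step is a transfer of two hydrogens from a dihydroarene to an alkene, drawn as one step. Two bonds form, H5-C7 and H12-C10, and two break, H5-C5 and C12-H12.

Now take the molecules one at a time. What gives up the hydrogens? The left-hand molecule is a chlorocyclohexadiene: a six-membered carbon ring with chlorine on C6 and two double bonds, C6-C1 and C3-C2, joined through C1-C3. C5 and C12 are neighbouring methylene carbons. C5 is bonded to C2, and C12 is bonded to C6, the carbon that bears the chlorine. Each methylene carbon holds one hydrogen that leaves, H5 on C5 and H12 on C12, and one that stays.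

And what takes the hydrogens up? The other molecule is a five-membered ring with a methyl group on its nitrogen, and that nitrogen stands between two carbonyl groups. C7 and C10 are joined by the double bond of this ring, and each bears one hydrogen and one carbonyl carbon. C7-C10 drops to a single bond.

What about the six-membered ring? C5-C12 gains double-bond character, as do C5-C2, C12-C6 and C1-C3. C6-C1 and C3-C2 drop from double bonds to bonds of the benzene ring. None of the bonds to the chlorine, the carbonyl oxygens or the methyl group changes.

What is new in the products? You now have the benzene ring of chlorobenzene, with one hydrogen each on C5 and C12, and a five-membered ring with no carbon-carbon double bond, in which C7 and C10 are methylene carbons.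

The geometries come from B3LYP-D3(BJ)/def2-SVP; the barriers, electronic energies in the gas phase, count from the separated molecules. From M06-2X/def2-TZVP to ωB97M-V/def2-TZVP this step's barrier goes from 26.6 kcal/mol to 27.5 kcal/mol: by +0.9 kcal/mol. Its class, 33 steps computed alike, has a median of +1.3 kcal/mol for that change, with eight of ten from +0.9 kcal/mol to +1.7 kcal/mol: this step lies at the lower edge of that span. In eight of ten or more of these steps the class's median, added to the barrier at M06-2X/def2-TZVP, gave the barrier at ωB97M-V/def2-TZVP to within 0.4 kcal/mol: on a next step of the class computed alike allow for that much. This step's own sum, 27.9 kcal/mol, misses its barrier at ωB97M-V/def2-TZVP by 0.4 kcal/mol: within the allowance; taken as it is, the barrier at M06-2X/def2-TZVP misses that at ωB97M-V/def2-TZVP by 0.9 kcal/mol; this step is one of the 33 steps counted.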